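Question: how high is the barrier for the addition of `C=CC[N+](=C)[O-]` to `C#CC(F)(F)F`, and on what does the quoted number depend?

Start with the groups as drawn. In `C=CC[N+:7](=[CH2:9])[O-:2]` the positively charged N7 carries an allyl group, a double bond to the methylene carbon C9 and a single bond to the negatively charged O2. C9 bears only hydrogens. In `FC(F)(F)[C:1]#[CH:3]` the triple bond joins C1, which holds the trifluoromethyl group, to C3, which holds one hydrogen. The product `C=CC[N:7]1[CH2:9][CH:3]=[C:1](C(F)(F)F)[O:2]1` is a ring of five atoms. C9-C3 forms and O2-C1 forms. C9-N7 drops to a single bond, and C3-C1 drops to a double bond. The allyl double bond is drawn the same on both sides.

From the structures alone, the forecaster reasoned that the bare methylene end should make the dipole reactive. It reasoned that the allyl group on nitrogen would help the match with the alkyne, and that the trifluoromethyl group would improve that match from the alkyne's side. The forecaster argued that the alkyne would have to bend away from linearity, and that the dipole would give up its delocalization. A barrier somewhat below that of unactivated partners was therefore expected. For the reaction energy, the forecaster reasoned that two pi bonds would be traded for two sigma bonds. It thought that the new ring would keep a carbon-carbon double bond at no real cost, so a strongly negative value was expected.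

Now the convention: barriers are counted from the separated molecules; unless something else is named they are given in electronic energy, in the gas phase, at ωB97M-V/def2-TZVP//B3LYP-D3(BJ)/def2-SVP. For this saddle point the calculation finds a 7.6 kcal/mol barrier in electronic energy above the separated molecules at ωB97M-V/def2-TZVP//B3LYP-D3(BJ)/def2-SVP in the gas phase. On the height of the climb, the blind forecast of 12.0 kcal/mol for the barrier in electronic energy above the separated molecules at ωB97M-V/def2-TZVP//B3LYP-D3(BJ)/def2-SVP in the gas phase lies 4.4 kcal/mol over the calculated value. The product side comes with a reaction energy in electronic energy between the separate, relaxed molecules of the two sides at ωB97M-V/def2-TZVP//B3LYP-D3(BJ)/def2-SVP in the gas phase that comes to -56.2 kcal/mol. The blind forecast of -41.0 kcal/mol for the reaction energy in electronic energy between the separate, relaxed molecules of the two sides at ωB97M-V/def2-TZVP//B3LYP-D3(BJ)/def2-SVP in the gas phase lies 15.2 kcal/mol over the calculated value.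

The starting point of the count comes next. The two partners can form a complex, and from that zero the same saddle point has a 10.9 kcal/mol barrier in electronic energy above the complex of the two partners at ωB97M-V/def2-TZVP//B3LYP-D3(BJ)/def2-SVP in the gas phase. At the geometry's own level, counted from the complex of the two partners the barrier in electronic energy at B3LYP-D3(BJ)/def2-SVP in the gas phase is 5.6 kcal/mol higher than counted from the separated molecules. One caution: in a basis of this size each partner borrows the other's basis functions once the two are close, which lowers the complex and the transition state by a few kcal/mol against the separated molecules (basis-set superposition).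

Then the level of theory: keeping the structures of the saddle point and of the minima on both sides as B3LYP-D3(BJ)/def2-SVP gave them, the barrier in electronic energy above the separated molecules in the gas phase is 3.2 kcal/mol at B3LYP-D3(BJ)/def2-SVP, 8.5 kcal/mol at B3LYP/6-31G(d), 6.5 kcal/mol at M06-2X/6-311+G(d,p) and 7.6 kcal/mol at ωB97M-V/def2-TZVP. Against the geometry's own level, going from B3LYP-D3(BJ)/def2-SVP to B3LYP/6-31G(d)//B3LYP-D3(BJ)/def2-SVP, in electronic energy in the gas phase, raises the barrier, counted from the separated molecules, by 5.3 kcal/mol. Likewise, going from B3LYP-D3(BJ)/def2-SVP to M06-2X/6-311+G(d,p)//B3LYP-D3(BJ)/def2-SVP, in electronic energy in the gas phase, raises the barrier, counted from the separated molecules, by 3.3 kcal/mol.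

The medium stands at the end. In the computed continuum models, going from the gas phase to a conductor-like polarizable continuum model of acetonitrile at B3LYP-D3(BJ)/def2-SVP, in electronic energy, raises the barrier, counted from the separated molecules, by 1.9 kcal/mol. With the other model of the same solvent, going from the gas phase to the SMD (solvation model based on density) continuum model of acetonitrile at B3LYP-D3(BJ)/def2-SVP, in electronic energy, moves the barrier, counted from the separated molecules, by 0.7 kcal/mol, which counts as about the same. For toluene, going from the gas phase to the SMD (solvation model based on density) continuum model of toluene at B3LYP-D3(BJ)/def2-SVP, in electronic energy, moves the barrier, counted from the separated molecules, by 0.4 kcal/mol, which counts as about the same.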